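The forecaster had the drawn structures and the list of changing bonds in front of it, and it had no number of the calculation. The step as drawn is `c1(N2CCC[C@@]2(C)C[C@@:7]([O-:3])([NH2+:1]CCC)OCC(F)(F)F)ccc(cc1)Cc1ccccc1C.c1cc[nH:10][c:6](=[O:11])c1>>[OH:3][C@:7](C[C@]1(N(c2ccc(cc2)Cc2c(cccc2)C)CCC1)C)([NH:1]CCC)OCC(F)(F)F.c1ccc[c:6]([OH:11])[n:10]1`. In kind, the step is a proton relay through 2-pyridone which converts a zwitterionic tetrahedral adduct into the neutral form. In the substrate N1 carries H1 and a positive charge, and O3 carries a negative charge. C7 bears N1, O3, the trifluoroethoxy oxygen and a methylene carbon. In the pyridone N10 carries H10, and O11 stands on C6. The bonds O3-H10 and H1-O11 form, and the bonds N1-H1 and N10-H10 break. In the products O3 bears the former H10, O11 bears the former H1, and N10 has no hydrogen.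

The forecaster reasoned that charge separation across a single carbon would be very costly in the gas phase. It expected the charged adduct to sit in a shallow well beside the pyridone. It expected the barrier to pay for a small reorganisation that brings the partners into alignment, with both protons close to their acceptors. The forecaster reasoned that O3 would be a far stronger base than the deprotonated pyridone nitrogen. It expected the charged oxygen to pull H10 first. It expected H1 to move to O11 only as the pyridone gained anionic character, since the neutral carbonyl oxygen alone should be a poor base compared with the amine. At the transition state, N10-H10 should be clearly stretched, with H10 roughly shared and leaning towards O3. N1-H1 should be only moderately lengthened, since its strong contact with O11 would activate it and it should remain unbroken.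

The energies and structures were computed with OrbMol v2, which is a neural network potential. Throughout, gas-phase electronic energy is meant, counted from the reactant-side minimum; at the start of the path the molecules form a single complex. This step carries a reaction energy of -2.1 kcal/mol, between the path's two minima, where the products lie together as one complex. For the climb, the calculation returns a 4.6 kcal/mol barrier. The blind guess of 3.0 kcal/mol for the barrier lies 1.6 kcal/mol under the calculated value. The start is one located arrangement of the partners, in one conformer, which need not be the lowest.

Next come the bonds themselves. GFN2-xTB yielded the Wiberg bond orders. The first new bond shows O3-H10 at 1.15 Å at the saddle point, beside O3-H10 of length 0.99 Å at the product end of the path. The second new bond shows H1-O11 at 1.48 Å in the transition state, beside H1-O11 at 1.00 Å at the path's product end. H1-O11 at the saddle, 1.48 Å, is longer than O3-H10, 1.15 Å. Their bond orders at the saddle point are an O3-H10 bond order of 0.50 at the saddle and an H1-O11 bond order of 0.20. Two carbon-oxygen bonds enter the picture as well, with a C7-O3 bond order of 1.12 and an O11-C6 bond order of 1.39.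

On the ammonium side, the saddle point has an N1-H1 bond order of 0.69. The reactants have N1-H1 measuring 1.04 Å at the reactant end of the path, and the optimised saddle point has an N1-H1 length of 1.10 Å in the transition state. The guess of 1.12 Å for N1-H1 is 0.02 Å longer than the calculated value.

On the pyridone side, the saddle point has an N10-H10 bond order of 0.36. The reactants have N10-H10 of length 1.05 Å at the reactant end, and the optimised saddle point shows N10-H10 of length 1.35 Å at the saddle point. The guess of 1.30 Å for N10-H10 is 0.05 Å shorter than the calculated value. The potential was fitted to ωB97M-V with def2-TZVPD. A fit to DFT on related steps lowered the energy of the saddle point by three tenths of a kcal/mol. Zero-point energy is not part of the electronic energies, and a hydrogen moves in this step.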